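Student: How high is the barrier when the ethyl group and the hydroxyl hydrogen both change places in `C=C([CH:9]=[O:7])[C:5](N)([OH:6])[CH2:4]C`, and what does the saddle point look like?

Tutor: Let me begin with a forecaster who saw only the drawn structures and no number. The forecaster pictured an alkyl shift coupled to a proton transfer within a small cyclic arrangement of the reacting atoms. The forecaster reasoned that the amino group and the hydroxyl group on C5 would push electron density toward the departing carbon, and that the nitrogen lone pair would stabilise positive character growing on C5. The forecaster judged the aldehyde carbon C9 to be a good place for the migrating carbon to arrive, and it reasoned that a proton arriving on O7 would make C9 a still better one. The forecaster thought that the product would be the more stable side. An uncatalysed alkyl migration with a constrained proton relay was nevertheless expected to demand considerable activation. For the geometry, the forecaster expected C4-C5 to be clearly stretched but still substantially bonding. The forecaster pictured H6 as roughly shared between the two oxygens, with O6-H6 expected to be only somewhat elongated. Its final call was that the transition state would be central.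

Now read the structures yourself. The labelled reaction is `C=C([C:5](N)([OH:6])[CH2:4]C)[CH:9]=[O:7]>>C=C([C:5](N)=[O:6])[CH:9]([OH:7])[CH2:4]C`. In the reactant C5 carries the amino group, the hydroxyl group with O6 and H6, and the ethyl group through C4. Between reactant and product C4-C5 breaks and O6-H6 breaks, while C9-C4 forms and O7-H6 forms. The bond C5-O6 rises to a double bond, and C9-O7 drops to a single bond. The reacting atoms make a ring of six atoms at the saddle point.

What does that ring look like? The calculation gives C4-C5 at 2.49 Å and O6-H6 at 1.02 Å and C9-C4 at 2.46 Å and O7-H6 at 1.55 Å at the transition state. To judge how far each bond has changed we need a convention: the bond orders are of Wiberg's kind, in the IAO basis and the charges are IAO charges, at B3LYP-D3(BJ)/def2-SVP on the data set's geometries. On the two breaking bonds, the bond order of O6-H6 at the transition state, 0.66, is larger than that of C4-C5, 0.21. On the two forming bonds, the bond order of C9-C4 at the transition state, 0.21, and that of O7-H6, 0.20, are about the same. Expressed as shares of the change, C4-C5 stands at 78% of its change in bond order at the transition state, and O6-H6 stands at 22% of its change in bond order. For the forming pair, C9-C4 stands at 21% of its change in bond order, and O7-H6 stands at 20% of its change in bond order. Over the whole set, on average the four forming and breaking bonds stand at 35% of their change in bond order. The migrating carbon is worth a look as well: the calculation puts -0.39 e on C4, beside 0.42 e on C5.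

Now the energies, with a word on convention: unless something else is named, an energy here is an electronic energy at B3LYP-D3/TZVP in the gas phase, and a barrier is counted from the reactant as the data set optimised it on its own. Bond orders and charges are ours, at B3LYP-D3(BJ)/def2-SVP on the geometries of the RGD1 data set; the energies are that set's own, at B3LYP-D3/TZVP; the set assigned the saddle point to this reaction with a trained classifier, and it reports no path followed from it at a DFT level. The data set lists this step in the opposite direction: the side told here as the reactant is the one that it lists as the product, and the barrier told here is counted from the data set's own energies of the saddle point and of that side. For the climb the calculation gives a 54.2 kcal/mol barrier in electronic energy at B3LYP-D3/TZVP in the gas phase (above the reactant as the data set optimised it on its own). Between the two sides it gives a -15.0 kcal/mol reaction energy in electronic energy at B3LYP-D3/TZVP in the gas phase (between the molecules of the two sides, each as the data set optimised it on its own). For the way back it gives a 69.2 kcal/mol reverse barrier in electronic energy at B3LYP-D3/TZVP in the gas phase (above the product as the data set optimised it on its own).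

That leaves the verdicts, item by item. On the barrier: the blind forecast of 38.0 kcal/mol for the barrier in electronic energy at B3LYP-D3/TZVP in the gas phase (above the reactant as the data set optimised it on its own) was 16.2 kcal/mol too low. On the carbon-carbon bond that breaks: the blind forecast of 2.05 Å for C4-C5 at the transition state was 0.44 Å too short. On the oxygen-hydrogen bond that breaks: the forecast of 1.20 Å for O6-H6 was 0.18 Å too long. On the character of the saddle point: the blind forecast that the transition state would be central does not hold: this is an early transition state.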